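`C/[CH:4]=[CH:5]/Br.Fc1c(F)c(F)c([C:7](=[O:1])[O:8][OH:9])c(F)c1F`

Three bonds have to form and two have to break: C4-O9, C5-O9 and H9-O1 are made, O9-H9 and O9-O8 are lost, in `C/[CH:4]=[CH:5]/Br.Fc1c(F)c(F)c([C:7](=[O:1])[O:8][OH:9])c(F)c1F>>C[C@@H:4]1[C@@H:5](Br)[O:9]1.Fc1c(F)c(F)c([C:7]([OH:1])=[O:8])c(F)c1F`.

The step drawn here, read from left to right, is an epoxidation of an alkene by a peracid (the Prilezhaev reaction).

I read the atoms one by one. C4 carries the methyl group and C5 carries the bromine. O9 is the end oxygen of the peracid, bonded to H9 and to O8. O9 leaves that chain and ends up bridging C4 and C5, so a ring of three atoms closes. C4-C5 drops to a single bond. H9 does not go with O9. It ends up on O1, the oxygen drawn double to C7. C7-O1 drops to a single bond and O8-C7 rises to a double bond. The ring with its five fluorine atoms stays on C7, and the acid leaves as the second product.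

That settles the bookkeeping. Now the energies. One set of geometries serves me throughout: the saddle point and the minima on both sides were optimised at B3LYP-D3(BJ)/def2-SVP in the gas phase, and each other level is a single point on those geometries. How high is the barrier at the geometry's own level? What does each other level give for this same saddle point? How far does each value stand from the first one?

I fix my convention now: what follows is electronic energy at B3LYP-D3(BJ)/def2-SVP in the gas phase, with each barrier counted from the separated molecules, wherever nothing else is named. I start from the geometry's own level, where the calculation gives a barrier that comes to 11.6 kcal/mol in electronic energy above the separated molecules at B3LYP-D3(BJ)/def2-SVP in the gas phase. I change the basis set next and write down a barrier that comes to 10.6 kcal/mol in electronic energy above the separated molecules at B3LYP-D3(BJ)/6-31G(d)//B3LYP-D3(BJ)/def2-SVP in the gas phase. The remaining single point brings a barrier that comes to 16.2 kcal/mol in electronic energy above the separated molecules at PBE0-D3(BJ)/def2-TZVP//B3LYP-D3(BJ)/def2-SVP in the gas phase.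

Now the two ends of the step, the epoxide and the acid against the two starting molecules. In the same order of levels, I begin with a reaction energy of -51.1 kcal/mol in electronic energy between the separate, relaxed molecules of the two sides at B3LYP-D3(BJ)/def2-SVP in the gas phase. Next comes a reaction energy of -49.7 kcal/mol in electronic energy between the separate, relaxed molecules of the two sides at B3LYP-D3(BJ)/6-31G(d)//B3LYP-D3(BJ)/def2-SVP in the gas phase. The third entry is a reaction energy of -53.6 kcal/mol in electronic energy between the separate, relaxed molecules of the two sides at PBE0-D3(BJ)/def2-TZVP//B3LYP-D3(BJ)/def2-SVP in the gas phase.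

Back to the barrier, and to my last question. I take the basis-set change again. In electronic energy in the gas phase, the change from B3LYP-D3(BJ)/def2-SVP to B3LYP-D3(BJ)/6-31G(d)//B3LYP-D3(BJ)/def2-SVP moves the barrier, counted from the separated molecules, by 1.0 kcal/mol: the two values count as about the same. I turn to the remaining level. In electronic energy in the gas phase, the change from B3LYP-D3(BJ)/def2-SVP to PBE0-D3(BJ)/def2-TZVP//B3LYP-D3(BJ)/def2-SVP raises the barrier, counted from the separated molecules, by 4.6 kcal/mol.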